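`C=CC[N+:3](=[CH2:6])[O-:1].CC(=O)[C:2]#[CH:4]`

The ring in which the bonds change holds five reacting atoms at the saddle point, O1, N3, C6, C2 and C4, and the reaction as drawn is `C=CC[N+:3](=[CH2:6])[O-:1].CC(=O)[C:2]#[CH:4]>>C=CC[N:3]1[CH2:6][C:2](C(C)=O)=[CH:4][O:1]1`. The step drawn here, read from left to right, is a 1,3-dipolar cycloaddition of a nitrone to an alkyne.

The nitrone is `C=CC[N+:3](=[CH2:6])[O-:1]`. Its nitrogen, N3, carries a formal plus charge and has three neighbours. O1 carries the formal minus charge. C6 is a methylene carbon joined to N3 by a double bond, and it bears two hydrogens and no other group. The third neighbour is an allyl group, attached through its methylene carbon. The carbon-carbon double bond of that allyl group lies outside the five reacting atoms and is drawn unchanged in the product.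

The alkyne is `[CH:4]#[C:2]C(C)=O`, a methyl ketone whose carbonyl carbon is attached directly to the triple bond. C2 therefore bears the acetyl group, and C4, the other end of the triple bond, bears one hydrogen.

Two bonds form. C6-C2 joins the methylene carbon of the nitrone to the alkyne carbon with the acetyl group. O1-C4 joins the nitrone oxygen to the alkyne carbon with the hydrogen. C6-N3 drops to a single bond. C2-C4 goes from a triple bond as drawn to a double bond. N3-O1 is drawn as a single bond on both sides.

No atom leaves: everything in the two partners ends up in the one product, `C=CC[N:3]1[CH2:6][C:2](C(C)=O)=[CH:4][O:1]1`. This is a neutral molecule with a five-membered ring, and the formal charges of the nitrone are gone from it. Going round that ring, O1 is bonded to N3, N3 to C6, C6 to C2, C2 to C4, and C4 back to O1. N3 keeps its allyl group and now has three single bonds. C6 is a ring methylene between N3 and C2. C2 keeps its acetyl group and carries the ring double bond to C4, which keeps its hydrogen and holds the ring oxygen.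

A bond's progress is the share made of its change in Wiberg bond order from end to end of the path; the energies, electronic, in the gas phase, at B3LYP-D3(BJ)/def2-SVP, count from the complex of the two partners. 10.2 kcal/mol up to the saddle point, -50.1 kcal/mol from end to end of the path. At the saddle point C6-C2 measures 2.33 Å (bond order 0.27) and O1-C4 measures 1.92 Å (bond order 0.42). The 223 steps of its class, computed alike, have a median of 31% for how far the two forming bonds have come at the saddle point, and eight of ten lie between 28% and 33%; here it is 31% on the mean: this step lies inside that span. Of these steps the half with a reaction energy of -43.3 kcal/mol or under has its saddle points at a median of 29%, the other half at 32%: in this class the bonds have come less far at the saddle points of the more downhill steps; this step is of the more downhill half. Three classes, computed alike and ordered by their median reaction energies, each with that median and, behind it, the median of how far the bonds have come at its saddle points: this step's class, 223 steps: -43.3 kcal/mol, 31%; a retro-Diels-Alder loss of an alkene from a bicyclooctadiene to an arene, 43 steps: -10.3 kcal/mol, 50%; a loss of carbon monoxide from a furan-2,3-dione to an alpha-oxoketene, 158 steps: +18.8 kcal/mol, 69%. On a next step of this step's class allow for 3 points to either side of the class's median: eight of ten or more of its steps lie within that; less far the more downhill that next step is.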